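`N#CC[C:3]1=[CH:6][C@H:1](c2ccccc2)[O:4][C:2](=O)[CH2:9]1`

Notes to self, starting from the drawing. C1 carries the phenyl group and a hydrogen, and it is bonded to the ring oxygen O4 and to C6. C2 is the carbonyl carbon, sitting between O4 and the methylene carbon C9. C3 carries a methylene arm that ends in the cyano group; it is double-bonded to C6 and singly bonded to C9. The ring has six members.

The drawn step: `N#CC[C:3]1=[CH:6][C@H:1](c2ccccc2)[O:4][C:2](=O)[CH2:9]1>>N#CC[C:3](/[CH:6]=[CH:1]/c1ccccc1)=[CH2:9].O=[C:2]=[O:4]`.

The step drawn here, read from left to right, is a retro-hetero-Diels-Alder loss of carbon dioxide from a 3,6-dihydro-2-pyranone to a diene.

Reading the two sides against each other, C9-C2 and C1-O4 break. C3-C6 drops to a single bond, while C9-C3, C6-C1 and O4-C2 each rise to a double bond.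

The forecaster pictured a single pericyclic transition state with no intermediate, a path in one stage. It reasoned that stretching C1-O4 would build positive character at C1 that the phenyl ring would stabilise. C9-C2 was thought to have less to gain early on, so the forecaster expected C1-O4 to lead and C9-C2 to trail within the same stage. The forecaster argued that both sigma bonds would have to weaken substantially before the new pi bonds repaid the cost, and it based its barrier estimate on that cost. The forecaster reasoned that the overall change would be roughly balanced in electronic energy and that the transition state should sit near the middle of the path.

Now for the calculation. Energies are given in electronic energy at B3LYP-D3(BJ)/def2-SVP in the gas phase, unless something else is named, and a barrier is counted from the minimum at the reactant end of the path. Bond orders are Wiberg bond orders in the IAO basis and charges are IAO charges.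

Where does the transition state lie? The transition state comes at 55% of the stretch of the path in which the bonds change. The blind forecast that the transition state would be central holds: judged by how far the bond changes have come, the transition state is central.

Take C9-C2 and C1-O4 at that saddle point. 55% into the stretch of the path in which the bonds change, the electronic energy at B3LYP-D3(BJ)/def2-SVP in the gas phase stands at 29.8 kcal/mol above the minimum at the reactant end of the path; C9-C2 is 1.71 Å long (bond order 0.68), C1-O4 is 2.27 Å long (0.23).

The climb in the calculation comes out as a 29.8 kcal/mol barrier in electronic energy above the minimum at the reactant end of the path at B3LYP-D3(BJ)/def2-SVP in the gas phase; beside it stands a 36.9 kcal/mol barrier in electronic energy above the minimum at the reactant end of the path at ωB97M-V/def2-TZVP//B3LYP-D3(BJ)/def2-SVP in the gas phase. On the height, the blind forecast of 37.0 kcal/mol for the barrier in electronic energy above the minimum at the reactant end of the path at B3LYP-D3(BJ)/def2-SVP in the gas phase was 7.2 kcal/mol too high.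

Do C1-O4 and C9-C2 change together or one after the other? The blind forecast that C1-O4 would change before C9-C2 along the path holds: along the path C1-O4 changes before C9-C2. C1-O4 reaches half of its change at 37% of the stretch of the path in which the bonds change, and C9-C2 reaches half of its change at 67% of that stretch.

How many stages does the path have? The blind forecast that the path would run in one stage holds: the path runs in one stage.

Back to C9-C2 and C1-O4 for one more point on the path. 97% into the stretch of the path in which the bonds change, the electronic energy at B3LYP-D3(BJ)/def2-SVP in the gas phase stands at 13.8 kcal/mol above the minimum at the reactant end of the path; C9-C2 is 2.35 Å long (bond order 0.09), C1-O4 is 2.51 Å long (0.02).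

The point at 97% of that stretch is not the path's end: its energy stands 18.8 kcal/mol above the minimum at the product end of the path. The step has a reaction energy of -5.0 kcal/mol in electronic energy between the minima at the two ends of the path at B3LYP-D3(BJ)/def2-SVP in the gas phase.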